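Question: in the reaction `c1ccc([N+:4](=[CH2:1])[O-:9])cc1.N#C[C:8](C#N)=[CH2:7]>>N#C[C:8]1(C#N)[CH2:1][N:4](c2ccccc2)[O:9][CH2:7]1`, how far along its path does the saddle point lie, how does that go with the reaction energy, and where does this step stand among its like?

Answer: C1-C8 and O9-C7 have to be made, and these are the two bonds that form. On the side of bonds to be broken, no two atoms come apart altogether. C1-N4 drops to a single bond, and C8-C7 drops to a single bond, so each of these still joins the same two atoms in the product. The link between N4 and O9 is drawn as a single line on both sides of the arrow. The two partners are the nitrone `C=[N+]([O-])c1ccccc1` and the alkene `C=C(C#N)C#N`. As drawn, from left to right, this step is a 1,3-dipolar cycloaddition of a nitrone to an alkene.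

The nitrone offers a chain of three atoms: C1, N4 and O9. C1 is a methylene end, doubly bonded to N4. N4 carries the formal positive charge and a phenyl group. O9 is bonded to N4 alone and carries the formal negative charge. The alkene offers two carbons. C7 is a methylene end, and C8 bears two cyano groups. The two ends of the nitrone chain each go to one alkene carbon: C1, the carbon end, goes to C8, the carbon with the cyano groups, and O9, the oxygen end, goes to C7, the methylene end.

In the product `N#C[C:8]1(C#N)[CH2:7][O:9][N:4](c2ccccc2)[CH2:1]1`, the atoms C8, C1, N4, O9 and C7 lie in one closed ring, in that order around it, and C7 is bonded back to C8. N4 and O9 are drawn there with no formal charges. N4 keeps its phenyl group and has three single bonds, to C1, to O9 and to the phenyl carbon. C8 keeps both cyano groups and has four carbon neighbours: C1, C7 and the two cyano carbons. C1 stands between N4 and C8, and C7 stands between O9 and C8, each with its two hydrogens. At the saddle point the reacting atoms C1, N4, O9, C7 and C8 form a ring of five atoms. Of the two forming bonds, C1-C8 joins carbon to carbon and O9-C7 joins oxygen to carbon, and each ends on one of the two alkene carbons.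

A bond's progress is the share made of its change in Wiberg bond order from end to end of the path; the energies, electronic, in the gas phase, at B3LYP-D3(BJ)/def2-SVP, count from the complex of the two partners. 6.0 kcal/mol up to the saddle point, -18.4 kcal/mol from end to end of the path. At the saddle point C1-C8 measures 2.45 Å (bond order 0.23) and O9-C7 measures 1.79 Å (bond order 0.55). On the mean the two forming bonds have come 38% of their way at the saddle point; the 415 steps of its class computed alike show a median of 39%, eight of ten between 30% and 42%: this step lies inside that span. Cut in two at their median reaction energy, -20.9 kcal/mol, these steps part so: the more downhill half has its saddle points at a median of 37%, the other half at 41%: in this class the bonds have come less far at the saddle points of the more downhill steps; this step is of the less downhill half. The 87 classes computed alike, cut in three by their median reaction energies: in the most downhill third (-107.9 kcal/mol to -31.5 kcal/mol) the classes' saddle points lie at a median of 27%, in the middle third at 39%, in the third at the uphill end (-9.5 kcal/mol to +39.7 kcal/mol) at 51%; this step's class, at -20.9 kcal/mol, is of the middle third; for related steps textbooks know this direction, the more downhill the earlier the saddle point, as the Hammond postulate. Within 9 points of the median of this step's class: there lie eight of ten or more of its steps, and so much a next step of the class has to allow for; less far the more downhill that next step is.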